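`CC(C)/[CH:2]=[S+:9]/[O-:3].Fc1cccc([C:5]#[CH:4])c1>>CC(C)[C@@H:2]1[S:9][O:3][CH:4]=[C:5]1c1cccc(F)c1`

`CC(C)/[CH:2]=[S+:9]/[O-:3].CC(C)(C)[C:5]#[CH:4]>>CC(C)[C@H:2]1[S:9][O:3][CH:4]=[C:5]1C(C)(C)C`

Read from left to right, both reactions drawn here are of one class: each is a 1,3-dipolar cycloaddition of a sulfine (a thiocarbonyl oxide) to an alkyne.

The 3-fluorophenyl member and the tert-butyl member differ in a single group, the one on C5. In the 3-fluorophenyl member it is a benzene ring with fluorine meta to the ring carbon bonded to C5; in the tert-butyl member it is a quaternary carbon with three methyl groups. The sulfine is the same molecule in both: C2 carries one hydrogen and an isopropyl group and is double-bonded to S9, which has a formal positive charge, and S9 is bonded to O3, which has a formal negative charge. The alkyne partner has the triple bond C5-C4, with C4 at the terminal position, carrying one hydrogen. In both reactions two bonds form: C2-C5 and O3-C4. No bond breaks as drawn. In the same step C2-S9 drops to a single bond and C5-C4 drops to a double bond. The varied group stands directly on an atom that gains a bond: C5, one end of the triple bond. Each product is a neutral five-membered ring running C2, S9, O3, C4, C5, with the varied group on a carbon of the ring double bond. C2, bonded in the product to C5, S9, the isopropyl group and hydrogen, is a stereocentre.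

No structure is optimised anew in the solvent model: the geometries are the gas-phase ones; all barriers here are electronic energies from one level, B3LYP-D3(BJ)/def2-SVP; either member's barrier starts from the separated molecules; which barrier is the lower is said only for gaps over 1.0 kcal/mol.

The 3-fluorophenyl member's barrier stands at 9.4 kcal/mol and the tert-butyl member's at 14.9 kcal/mol in the gas phase; the 3-fluorophenyl member's is the lower by 5.5 kcal/mol.

The barriers in a conductor-like polarizable continuum model of toluene are 11.3 kcal/mol for the 3-fluorophenyl member and 16.6 kcal/mol for the tert-butyl member; the 3-fluorophenyl member's is the lower by 5.3 kcal/mol.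

The change from the gas phase to the conductor-like model of toluene moves the 3-fluorophenyl member's barrier by +1.9 kcal/mol and the tert-butyl member's by +1.7 kcal/mol; the gap, the tert-butyl member's barrier less the 3-fluorophenyl member's, goes from +5.5 kcal/mol to +5.3 kcal/mol: a move of 0.2 kcal/mol.

With 562 pairs of 457 reactions of this class counted, a single barrier moves by a median of 1.6 kcal/mol, the gap of a pair by a median of 0.2 kcal/mol, signs left aside; eight of ten gaps stay within 0.5 kcal/mol; 276 of the pairs have a gap that is called in the gas phase: in the conductor-like model of toluene the order is kept in 243 of these, turned round in none and too close to call in 33; this pair is among those counted.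

If a further pair of this class is in question, the estimate of the gap in the conductor-like model of toluene is the gap in the gas phase, to within 0.5 kcal/mol in eight cases of ten; against a gap's 0.2 kcal/mol, a barrier's own median move is 1.6 kcal/mol: twice as much or more; these numbers are on the change of medium alone, not on how true the continuum model is.

Here the gap moves by 0.2 kcal/mol, which is within the allowance of 0.5 kcal/mol; the pair's order holds: the 3-fluorophenyl member has the lower barrier in the gas phase and in the conductor-like model of toluene.

How often such an estimate holds was counted on some computed cases of the class; for further cases it may hold less often.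

A basis as small as def2-SVP describes oxidised sulfur poorly. The gas-phase barriers are better taken from ωB97M-V/def2-TZVP, which on the same geometries gives 20.7 kcal/mol for the 3-fluorophenyl member and 25.9 kcal/mol for the tert-butyl member.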